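In `c1csc([C:4]#[N+:3][O-:1])c1.c1coc([CH:6]=[CH2:2])c1>>c1coc([C@H:6]2[O:1][N:3]=[C:4](c3cccs3)[CH2:2]2)c1`, the bonds to be made are C4-C2 and O1-C6. No bond is drawn as breaking outright. C2-C6 drops to a single bond, and C4-N3 is drawn triple on the left and double on the right. O1, N3, C4, C2 and C6 then stand in a ring of five atoms, with the sulfur-bearing ring on C4 and the oxygen-bearing ring on C6.

As drawn, from left to right, this step is a 1,3-dipolar cycloaddition of a nitrile oxide to an alkene.

The structures settle which bonds change. What number, then, belongs to "the barrier" of this step? Does that number stay put when the method for the energy changes on the same structures? Does a surrounding medium move it? And where does the step end?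

A barrier needs a convention before it has a value. The level is ωB97M-V/def2-TZVP//B3LYP-D3(BJ)/def2-SVP in the gas phase, the energies are given in electronic energy and a barrier is counted from the separated molecules, unless something else is named. The saddle point of this step carries a 12.4 kcal/mol barrier at ωB97M-V/def2-TZVP//B3LYP-D3(BJ)/def2-SVP in the gas phase, in electronic energy, above the separated molecules.

What happens when the optimised structures stay as they are and the method for the energy is exchanged? The answer comes side by side: with the saddle point and the minima on both sides kept as optimised at B3LYP-D3(BJ)/def2-SVP, the barrier in electronic energy above the separated molecules in the gas phase comes to 7.3 kcal/mol at B3LYP-D3(BJ)/def2-SVP, 14.9 kcal/mol at M06-2X/def2-TZVP, 7.8 kcal/mol at PBE0-D3(BJ)/def2-SVP, 9.3 kcal/mol at PBE0-D3(BJ)/def2-TZVP and 12.4 kcal/mol at ωB97M-V/def2-TZVP.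

Each value can also be read against the method that supplied the geometries. Take one comparison at a time. Here, with B3LYP-D3(BJ)/def2-SVP as the reference, M06-2X/def2-TZVP//B3LYP-D3(BJ)/def2-SVP gives a barrier, counted from the separated molecules, that is 7.6 kcal/mol higher, in electronic energy in the gas phase. Next, with B3LYP-D3(BJ)/def2-SVP as the reference, PBE0-D3(BJ)/def2-SVP//B3LYP-D3(BJ)/def2-SVP moves the barrier, counted from the separated molecules, by no more than 0.5 kcal/mol, in electronic energy in the gas phase: the two values count as about the same. Then, with B3LYP-D3(BJ)/def2-SVP as the reference, PBE0-D3(BJ)/def2-TZVP//B3LYP-D3(BJ)/def2-SVP gives a barrier, counted from the separated molecules, that is 2.0 kcal/mol higher, in electronic energy in the gas phase.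

What does a surrounding medium do to the same saddle point? Four continuum treatments answer this, two for each solvent. For the first solvent, the barrier, counted from the separated molecules, moves by 0.8 kcal/mol on the way from the gas phase into a conductor-like polarizable continuum model of acetonitrile, at B3LYP-D3(BJ)/def2-SVP, in electronic energy: the two values count as about the same. Its second treatment has it that the barrier, counted from the separated molecules, moves by 0.5 kcal/mol on the way from the gas phase into the SMD (solvation model based on density) continuum model of acetonitrile, at B3LYP-D3(BJ)/def2-SVP, in electronic energy: the two values count as about the same. For the other solvent, the barrier, counted from the separated molecules, moves by 0.4 kcal/mol on the way from the gas phase into a conductor-like polarizable continuum model of toluene, at B3LYP-D3(BJ)/def2-SVP, in electronic energy: the two values count as about the same. Its second treatment has it that the barrier, counted from the separated molecules, moves by 1.0 kcal/mol on the way from the gas phase into the SMD (solvation model based on density) continuum model of toluene, at B3LYP-D3(BJ)/def2-SVP, in electronic energy: the two values count as about the same.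

Where does the step lead, once the ring has closed?

The calculation finds a -41.4 kcal/mol reaction energy at ωB97M-V/def2-TZVP//B3LYP-D3(BJ)/def2-SVP in the gas phase, in electronic energy, between the minima at the two ends of the path.

The path has a -30.8 kcal/mol reaction energy at B3LYP-D3(BJ)/def2-SVP in the gas phase, in electronic energy, between the minima at the two ends of the path.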